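`C[C:2](CO)=[CH2:1].Fc1cc(F)cc([C:6](=[O:9])[O:5][OH:10])c1>>C[C@:2]1(CO)[CH2:1][O:10]1.Fc1cc(F)cc([C:6]([OH:9])=[O:5])c1`

`C[C:2](CO)=[CH2:1].Fc1c(F)c(F)c([C:6](=[O:9])[O:5][OH:10])c(F)c1F>>C[C@:2]1(CO)[CH2:1][O:10]1.Fc1c(F)c(F)c([C:6]([OH:9])=[O:5])c(F)c1F`

As drawn, from left to right, either reaction is an epoxidation of an alkene by a peracid (the Prilezhaev reaction).

Same in the 3,5-difluorophenyl member and the pentafluorophenyl member: the alkene and every bond that changes. The alkene is terminal: C1 is a methylene end, double-bonded to C2, and C2 carries a methyl group and a hydroxymethyl group. The other molecule is a peracid: C6 has a double bond to O9 and a single bond to O5, O5 is bonded to O10, and O10 carries H10. In both reactions O10 leaves the peracid and bonds to both alkene carbons, so C1-O10 and C2-O10 form and O10-O5 breaks. H10 changes oxygens: O10-H10 breaks and H10-O9 forms. C1-C2 drops to a single bond, C6-O9 drops to a single bond, and O5-C6 rises to a double bond.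

The one change is the group on C6, an aryl ring joined to C6 through one ring carbon. In the 3,5-difluorophenyl member that ring has two fluorines and three ring hydrogens. In the pentafluorophenyl member fluorine sits on all five other ring carbons. C6 keeps its three neighbours, and it is bonded directly to O5 and O9, each of which gains or loses a bond.

The epoxide is the same molecule in both reactions: a three-membered ring of two carbons and one oxygen, with the methyl and hydroxymethyl groups on one ring carbon. The other product is a carboxylic acid with its member's aryl group on C6, O5 as the double-bonded oxygen and the former H10 on O9.

Every barrier below is an electronic energy at B3LYP-D3(BJ)/def2-SVP; each structure is the one optimised in the gas phase, with the solvent model added by a single-point calculation; both members' barriers are counted from the separated molecules; at 1.0 kcal/mol or less a gap counts as too close to call.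

In the gas phase the barrier is 5.0 kcal/mol for the 3,5-difluorophenyl member and 3.8 kcal/mol for the pentafluorophenyl member, a gap of 1.2 kcal/mol with the pentafluorophenyl member as the lower.

In a conductor-like polarizable continuum model of toluene the calculation gives 5.3 kcal/mol for the 3,5-difluorophenyl member and 4.1 kcal/mol for the pentafluorophenyl member; the pentafluorophenyl member's is the lower by 1.2 kcal/mol.

Going from the gas phase to the conductor-like model of toluene, the barrier of the 3,5-difluorophenyl member moves by +0.3 kcal/mol, that of the pentafluorophenyl member by +0.3 kcal/mol: taken as the pentafluorophenyl member's barrier less the 3,5-difluorophenyl member's, the gap is -1.2 kcal/mol before the change and after, the same to the tenth.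

With 549 pairs of 402 reactions of this class counted, a single barrier moves by a median of 0.8 kcal/mol, the gap of a pair by a median of 0.3 kcal/mol, signs left aside; eight of ten gaps stay within 0.7 kcal/mol; the order that is called in the gas phase, in 388 pairs, stands in the conductor-like model of toluene in 357, is turned round in none and is too close to call in 31; this pair is among those counted.

As for a further pair of this class, carry the gap over from the gas phase to the conductor-like model of toluene unchanged and allow 0.7 kcal/mol, which covers eight cases of ten; a single barrier is another matter: its median move, 0.8 kcal/mol, is at least twice the gap's, 0.3 kcal/mol; none of these numbers says how accurate the continuum model is.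

The gap of this pair moves by 0.0 kcal/mol, which lies within the 0.7 kcal/mol that covers eight cases of ten; the pair's order holds: the pentafluorophenyl member has the lower barrier in the gas phase and in the conductor-like model of toluene.

How often such an estimate holds was counted on some computed cases of the class; for further cases it may hold less often.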